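Look first at what sits on the reacting atoms. In `N#CC[N:1]=[N+:2]=[N-:7]` the azide nitrogen N1 carries a methylene group that bears a cyano group, N2 is the middle nitrogen with the formal positive charge, and N7 is the free end with the formal negative charge. In `CCO[C:3]#[CH:8]` the alkyne carbon C3 carries the ethoxy oxygen, and C8 carries only a hydrogen. What has to happen? N1-C3 forms and N7-C8 forms, and the product `CCO[c:3]1[n:1](CC#N)[n:2][n:7][cH:8]1` is a ring with the ethoxy group next to the substituted nitrogen.

How would you estimate the climb from the drawing alone? The forecaster reasoned that the ethoxy oxygen pushes electron density into the triple bond and that the cyanomethyl group pulls density from the azide. It reasoned that this pairing of the ends is the electronically matched one. The barrier should therefore be easier than for unactivated partners, yet a real climb was expected, because two bonds must form and the linear azide must bend. For the reaction energy, the forecaster argued that two pi bonds are traded for two strong sigma bonds in an aromatic ring, so a strongly downhill step was expected. The forecaster thought that the ethoxy group would give up some conjugation with the triple bond and would find some again in the ring.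

Now we need numbers, and a convention comes with them: energies are given in electronic energy at ωB97M-V/def2-TZVP//B3LYP-D3(BJ)/def2-SVP in the gas phase, unless something else is named, and a barrier is counted from the separated molecules. For this saddle point, whose reacting atoms form a ring of five, the calculation finds a barrier in electronic energy above the separated molecules at ωB97M-V/def2-TZVP//B3LYP-D3(BJ)/def2-SVP in the gas phase that comes to 16.8 kcal/mol. On the height of the climb: the blind forecast of 20.0 kcal/mol for the barrier in electronic energy above the separated molecules at ωB97M-V/def2-TZVP//B3LYP-D3(BJ)/def2-SVP in the gas phase was 3.2 kcal/mol too high. Across the whole step you get a reaction energy in electronic energy between the separate, relaxed molecules of the two sides at ωB97M-V/def2-TZVP//B3LYP-D3(BJ)/def2-SVP in the gas phase that comes to -81.0 kcal/mol. The blind forecast of -58.0 kcal/mol for the reaction energy in electronic energy between the separate, relaxed molecules of the two sides at ωB97M-V/def2-TZVP//B3LYP-D3(BJ)/def2-SVP in the gas phase was 23.0 kcal/mol too high.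

Is that the only barrier you can quote for this saddle point? Change the level on the same geometries: keeping the structures of the saddle point and of the minima on both sides as B3LYP-D3(BJ)/def2-SVP gave them, the barrier in electronic energy above the separated molecules in the gas phase is 11.5 kcal/mol at B3LYP-D3(BJ)/def2-SVP, 16.7 kcal/mol at M06-2X/6-311+G(d,p), 14.9 kcal/mol at PBE0-D3(BJ)/def2-TZVP, 15.2 kcal/mol at ωB97X-D/def2-SVP and 16.8 kcal/mol at ωB97M-V/def2-TZVP. Set against the geometry's own level, in electronic energy in the gas phase, the change from B3LYP-D3(BJ)/def2-SVP to M06-2X/6-311+G(d,p)//B3LYP-D3(BJ)/def2-SVP raises the barrier, counted from the separated molecules, by 5.2 kcal/mol. Likewise, in electronic energy in the gas phase, the change from B3LYP-D3(BJ)/def2-SVP to PBE0-D3(BJ)/def2-TZVP//B3LYP-D3(BJ)/def2-SVP raises the barrier, counted from the separated molecules, by 3.4 kcal/mol. And in electronic energy in the gas phase, the change from B3LYP-D3(BJ)/def2-SVP to ωB97X-D/def2-SVP//B3LYP-D3(BJ)/def2-SVP raises the barrier, counted from the separated molecules, by 3.7 kcal/mol.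

What does a surrounding medium do? For acetonitrile, going from the gas phase to a conductor-like polarizable continuum model of acetonitrile at B3LYP-D3(BJ)/def2-SVP, in electronic energy, raises the barrier, counted from the separated molecules, by 2.8 kcal/mol. With the other model of it, going from the gas phase to the SMD (solvation model based on density) continuum model of acetonitrile at B3LYP-D3(BJ)/def2-SVP, in electronic energy, raises the barrier, counted from the separated molecules, by 1.6 kcal/mol. For toluene, going from the gas phase to a conductor-like polarizable continuum model of toluene at B3LYP-D3(BJ)/def2-SVP, in electronic energy, raises the barrier, counted from the separated molecules, by 1.6 kcal/mol. Finally, going from the gas phase to the SMD (solvation model based on density) continuum model of toluene at B3LYP-D3(BJ)/def2-SVP, in electronic energy, moves the barrier, counted from the separated molecules, by 0.1 kcal/mol, which counts as about the same.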